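In `CC(=O)/[CH:5]=[N+:6](/C)[O-:9]` the atom C5 carries an acetyl group and a hydrogen and is drawn doubly bonded to N6. N6 carries a methyl group and O9, with a formal positive charge on N6 and a formal negative charge on O9, and O9 has no other neighbour. In `C[C:7](C1CC1)=[S:2]` the atom C7 carries a methyl group and a cyclopropyl ring and is drawn doubly bonded to S2, which has no other neighbour. The whole change as drawn is `CC(=O)/[CH:5]=[N+:6](/C)[O-:9].C[C:7](C1CC1)=[S:2]>>CC(=O)[C@H:5]1[N:6](C)[O:9][C@:7](C)(C2CC2)[S:2]1`.

As drawn, from left to right, this step is a 1,3-dipolar cycloaddition of a nitrone to a thiocarbonyl group.

Two bonds form, C5-S2 and O9-C7. C5-N6 drops to a single bond, and S2-C7 drops to a single bond. The drawn product holds a ring of five atoms. That ring runs from C5 through N6, O9, C7 and S2 back to C5. The acetyl group stays on C5, while the methyl group and the cyclopropyl ring stay on C7, and each of these two ring carbons bears four different groups as drawn.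

The transition state in the calculation is exo, with the methyl group on C7 pointing away from the dipole's middle atom, N6. It is also s-cis, with the oxygen of the carbonyl group on C5 on the same side of its bond to C5 as C5-N6.

What the structures cannot give is the energy along the path, and for that this discussion turns to the calculation. Here, energies are given in electronic energy at B3LYP-D3(BJ)/def2-SVP in the gas phase and a barrier is counted from the complex of the two partners, unless something else is named. Throughout, by bond order is meant the Wiberg bond order in the IAO basis, by charge the IAO charge.

The atoms to watch along the path are C5 and S2, and O9 and C7. The point at 25% of the stretch of the path in which the bonds change has an electronic energy at B3LYP-D3(BJ)/def2-SVP in the gas phase of 4.2 kcal/mol above the complex of the two partners, with 2.74 Å for C5-S2 (bond order 0.12), 2.32 Å for O9-C7 (0.16).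

Where on this stretch does the transition state lie? The transition state is reached at 52% of the stretch of the path in which the bonds change.

How high is the barrier? The calculation gives a barrier that comes to 6.6 kcal/mol in electronic energy above the complex of the two partners at B3LYP-D3(BJ)/def2-SVP in the gas phase. Beside it stands a barrier that comes to 7.3 kcal/mol in electronic energy above the complex of the two partners at ωB97M-V/def2-TZVP//B3LYP-D3(BJ)/def2-SVP in the gas phase.

How far have C5-S2 and O9-C7 changed at the transition state? At the transition state the two forming bonds stand, on average, at 39% of their change in bond order; under 40% counts as early and over 60% as late, so it is early; the per cent of the stretch measures something else, the place on the way. The path runs in one stage.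

Then, for C5-S2 and O9-C7, the point at 98% of the stretch of the path in which the bonds change has an electronic energy at B3LYP-D3(BJ)/def2-SVP in the gas phase of 7.6 kcal/mol below the complex of the two partners, with 1.98 Å for C5-S2 (bond order 0.82), 1.48 Å for O9-C7 (0.88).

The point at 98% of that stretch is not the path's end: its energy stands 2.6 kcal/mol above the minimum at the product end of the path. The step has a -10.2 kcal/mol reaction energy in electronic energy between the minima at the two ends of the path at B3LYP-D3(BJ)/def2-SVP in the gas phase.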